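In `CC(=O)[C:5]#[N+:3][N-:4]C.c1coc([CH:7]=[S:8])n1>>CC(=O)[C:5]1=[N:3][N:4](C)[C@@H:7](c2ncco2)[S:8]1`, two bonds have to be made: C5-S8 and N4-C7. S8-C7 drops to a single bond, and C5-N3, drawn triple on the left, is drawn double on the right.

As drawn, from left to right, this step is a 1,3-dipolar cycloaddition of a nitrile imine to a thiocarbonyl group.

Of the two molecules, partner A is `C[N-:4][N+:3]#[C:5]C(C)=O`, which bears N3, N4 and C5, and partner B is `[S:8]=[CH:7]c1ncco1`, which bears C7 and S8. In partner A, C5 carries an acetyl group and N4 carries a methyl group. In partner B, C7 carries a hydrogen and a five-membered ring that holds oxygen and nitrogen. The new ring of the product has five atoms: C5, N3, N4, C7 and S8.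

How long are the two new contacts at the saddle point, and where do they end up? The optimised structure of the saddle point, with a single imaginary frequency of 96i cm-1, has 2.59 Å for C5-S8 and 2.64 Å for N4-C7 at the transition state. The path ends with C5-S8 at 1.81 Å at the product end of the path and N4-C7 at 1.47 Å.

The bonds can also be followed through their orders, and the bond orders are of Wiberg's kind, in the IAO basis and the charges are IAO charges, at B3LYP-D3(BJ)/def2-SVP. How far has each forming bond come at the saddle point? The two contacts show C5-S8 with a bond order of 0.19 at the transition state and N4-C7 with a bond order of 0.12. On average the two forming bonds stand at 16% of their change in bond order.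

What do the bonds drawn in the two partners look like at that point? They show C5-N3 with a bond order of 2.06, S8-C7 with a bond order of 1.67 and N4-N3 with a bond order of 1.54.

Where between the separated partners and the product does this structure lie? The saddle point is early.

Which partner gives electrons on the way there? Partner A has given up 0.11 e of charge at the transition state, and partner B has taken up 0.11 e of charge at the transition state.

How high is the step, and where does it end? The level is ωB97X-D/def2-TZVP//B3LYP-D3(BJ)/def2-SVP in the gas phase and the energies are given in electronic energy, unless something else is named; a barrier is counted from the separated molecules. The calculation gives a -3.0 kcal/mol barrier in electronic energy above the separated molecules at ωB97X-D/def2-TZVP//B3LYP-D3(BJ)/def2-SVP in the gas phase. From the complex, the step takes a 4.8 kcal/mol barrier in electronic energy above the complex of the two partners at ωB97X-D/def2-TZVP//B3LYP-D3(BJ)/def2-SVP in the gas phase.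

The separated molecules first bind to a complex that lies 7.8 kcal/mol below them; the saddle point lies above that complex and below the separated molecules: hence the minus sign.

The step ends with a reaction energy of -64.6 kcal/mol in electronic energy between the separate, relaxed molecules of the two sides at ωB97X-D/def2-TZVP//B3LYP-D3(BJ)/def2-SVP in the gas phase.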